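`C1CC12C[N:7]1[C@@H]2[CH2:3]1`
`C1CC12[CH2:8][N:7]1[CH2:3][C@H:4]21`

What do the drawn structures show? The reactant `C1CC12[C@H]1C[N:7]1[CH2:8]2` has a nitrogen, N7, that belongs to two fused rings: a three-membered ring with C3 and C4, and a four-membered ring that also holds C4, C8 and a quaternary carbon. That quaternary carbon is shared with a spiro cyclopropane ring. C3 and C8 are both methylene groups bonded to N7, and N7 carries no hydrogen.

Which bonds change in each channel? In channel 1 the bond C8-H8 breaks and N7-H8 forms, giving `[CH-:8]1[NH+:7]2C[C@@H]2C12CC2`, drawn with a positive formal charge on nitrogen and a negative one on the neighbouring carbon. In channel 2 the bond C3-H3 breaks and N7-H3 forms, giving `[CH-:3]1[C@H]2[NH+:7]1CC21CC1`, with the same pair of formal charges. Channel 3 moves no hydrogen: C4-C8 forms, while C3-C4 breaks and N7-C8 breaks, and the product `[CH2:3]=[N:7][C@H:4]1[CH2:8]C12CC2` is drawn without formal charges, with a double bond from nitrogen to a terminal methylene group.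

What would one expect from the structures alone? The forecaster reasoned that channel 3 opens both fused rings and puts no charge anywhere, so its barrier should be the smallest of the three. The forecaster thought that both hydrogen shifts would be costly, because each should create a carbanion beside an ammonium centre. Between these two, the forecaster mistakenly argued that the carbon losing hydrogen in channel 1 would carry the negative charge better than the ring methylene carbon of channel 2, though greater s character makes the carbon in the three-membered ring the better carbanion site; on that mistaken premise, channel 2 was expected to have the largest barrier.

On the convention for the energies, barriers are counted from the reactant as the data set optimised it; unless something else is named they are given in electronic energy, in the gas phase, at ωB97X-D3/def2-TZVP. The energies at ωB97X-D3/def2-TZVP are those of the data set of Grambow, Pattanaik and Green; the set checked for each saddle point that the motion of the imaginary mode fits the bonds that change and reports no path followed down from any of them; bond orders, charges and any energy named at B3LYP-D3(BJ)/def2-SVP are ours, on the data set's geometries. As to the ranking, the blind forecast that the barriers would rise in the order channel 3, channel 1 and channel 2 does not hold: in rising order of the barrier in electronic energy at ωB97X-D3/def2-TZVP in the gas phase (above the reactant as the data set optimised it): channel 2, 67.0 kcal/mol; channel 3, 73.0 kcal/mol; channel 1, 89.5 kcal/mol.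

What can be said of the outcome? For two of the channels told, the barrier in electronic energy at ωB97X-D3/def2-TZVP in the gas phase (above the reactant as the data set optimised it) of channel 3 lies 6.0 kcal/mol above that of channel 2. No winner is named among these channels: the data set holds further channels from this reactant that are not told here.

Where do the products lie? The calculation places them in rising order of the reaction energy in electronic energy at ωB97X-D3/def2-TZVP in the gas phase (between the two sides as the data set optimised them): channel 3, -6.4 kcal/mol; channel 2, 48.7 kcal/mol; channel 1, 59.4 kcal/mol.

How far have the bonds come at each saddle point? For what follows, bond orders are Wiberg bond orders in the IAO basis and charges are IAO charges, at B3LYP-D3(BJ)/def2-SVP on the data set's geometries. In channel 1, N7-H8 stands at 67% of its change in bond order at the transition state of channel 1, and C8-H8 stands at 71% of its change in bond order. The transition state of channel 1 is late. In channel 2, N7-H3 stands at 62% of its change in bond order at the transition state of channel 2, and C3-H3 stands at 65% of its change in bond order. The transition state of channel 2 is late.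

Channel 3 has three bonds to ask about, in a ring of four reacting atoms. There C4-C8 stands at 63% of its change in bond order at the transition state of channel 3, C3-C4 stands at 12% of its change in bond order, and N7-C8 stands at 73% of its change in bond order. Set side by side, at the transition state of channel 3, C4-C8 is further along than C3-C4, and at the transition state of channel 3, N7-C8 is further along than C3-C4. The transition state of channel 3 is central.

Where does the charge sit? The saddle point of channel 1 shows a charge of -0.40 e on C8 at the transition state of channel 1 and a charge of 0.31 e on H8. That of channel 2 shows a charge of -0.37 e on C3 at the transition state of channel 2 and a charge of 0.27 e on H3. The carbons of channel 3 carry a charge of -0.01 e on C4 at the transition state of channel 3, a charge of -0.12 e on C3 and a charge of -0.14 e on C8. The nitrogen common to all three channels comes out in rising order of the charge on N7 at the transition state: channel 3, -0.47 e; channel 2, -0.27 e, and channel 1, -0.26 e, about the same.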